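How does `C[C:3]#[N+:7][N-:2]/[CH:8]=[N:9]/c1ccncc1>>C[c:3]1[n:7][n:2][cH:8][n:9]1-c1ccncc1` go, bond by bond, and how high is the step?

One bond has to form, C3-N9, and as drawn none has to break. As drawn, from left to right, this step is a ring closure of an N-imidoyl nitrile imine to a 4H-1,2,4-triazole. Read the two drawings side by side. On the left, C3 carries the methyl group and is triple-bonded to N7, N7 is joined to N2, N2 to C8, and C8 is double-bonded to N9, which bears the pyridine ring. On the right, the chain has closed on itself: the ring has five atoms, C3, N7, N2, C8 and N9, with the methyl group still on C3, the pyridine ring still on N9 and the hydrogen still on C8. The drawing also shifts bonds inside the chain. C8-N9 drops to a single bond, and N2-C8 gains double-bond character. C3-N7 is drawn as a triple bond on the left and as a ring bond on the right.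

That leaves several open questions. How close have C3 and N9 come at the transition state? How far has the new bond got, and where do the other three bonds stand at that point? Where does the saddle point lie between the two ends? How high is it, and where does the step end?

Start with the distance. The optimised saddle point has C3-N9 at 2.44 Å at the transition state, set against C3-N9 at 1.39 Å at the product end of the path.

Now the bonds, and a word on terms: by bond order is meant the Wiberg bond order in the IAO basis, by charge the IAO charge, at B3LYP-D3(BJ)/def2-SVP. C3-N9 has made 12% of its change in bond order at the transition state, and the new link shows a bond order of 0.19 for C3-N9. What of the other three? The saddle point has a bond order of 2.30 for C3-N7, a bond order of 1.61 for C8-N9 and a bond order of 1.29 for N2-C8. The transition state is early.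

Do the two atoms that meet change in charge on the way there? C3 has a charge of 0.11 e on C3 at the reactant end of the path and a charge of 0.18 e on C3 at the transition state. N9 has a charge of -0.36 e on N9 at the reactant end of the path and a charge of -0.35 e on N9 at the transition state.

Now the height. For the energies, here the level is ωB97M-V/def2-TZVP//B3LYP-D3(BJ)/def2-SVP in the gas phase, energies are told in free energy (low modes after Grimme, 1 atm) and a barrier is measured from the reactant at its lowest located minimum, save where something else is named. The ring closure faces a barrier that comes to 5.1 kcal/mol in free energy (low modes after Grimme, 1 atm) above the reactant at its lowest located minimum at ωB97M-V/def2-TZVP//B3LYP-D3(BJ)/def2-SVP in the gas phase. And where does the step end? The calculation closes it with a -50.3 kcal/mol reaction energy in free energy (low modes after Grimme, 1 atm) between the reactant and the product, each at its lowest located minimum at ωB97M-V/def2-TZVP//B3LYP-D3(BJ)/def2-SVP in the gas phase.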